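Notes to self: one nitrone, four alkenes, one cycloaddition. Start with the drawing. The nitrone is `CC(C)(C)/[CH:7]=[N+:5](/C)[O-:2]`. C7 carries a tert-butyl group and one hydrogen, N5 carries a methyl group and a formal plus charge, and O2 is bonded to N5 with a formal minus charge. The two reacting ends of the nitrone are C7 and O2, with N5 between them. In the trifluoromethyl case the alkene is `FC(F)(F)[CH:9]=[CH2:1]`. C9 and C1 are the two carbons of the double bond: C9 carries the group that varies, and C1 is the bare methylene end. The whole step as drawn is `CC(C)(C)/[CH:7]=[N+:5](/C)[O-:2].FC(F)(F)[CH:9]=[CH2:1]>>CC(C)(C)[C@@H:7]1[N:5](C)[O:2][CH2:1][C@H:9]1C(F)(F)F`.

The pairing of the ends is the same in all four members: C9 goes to C7, and C1 goes to O2. So C7-C9 forms and O2-C1 forms. C7-N5 drops to a single bond, and so does C9-C1. The product, here `C[N:5]1[O:2][CH2:1][C@@H:9](C(F)(F)F)[C@@H:7]1C(C)(C)C`, is a saturated ring of five atoms: N5, O2, C1, C9 and C7 in sequence. The formal charges on N5 and O2 are gone in the drawn product.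

The nitrone stays the same throughout. Only the alkene changes: `[CH2:1]=[CH:9]C(F)(F)F`, `[CH2:1]=[CH:9]C=O`, `[CH2:1]=[CH:9][N+](=O)[O-]` and `[CH2:1]=[CH:9]C`, which are the trifluoromethyl, formyl, nitro and methyl members. The varied group stands directly on a reacting atom, C9. In every product it ends up on the ring carbon next to the one with the tert-butyl group.

Grouping by what is drawn: formyl and nitro each have a double bond to oxygen on the atom attached to C9, and one single bond separates that double bond from the alkene. Trifluoromethyl and methyl both attach a saturated carbon to C9, with three fluorines in one case and three hydrogens in the other. The atom bonded to C9 is carbon in three members and nitrogen in the nitro member, where it bears a formal plus charge.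

Now the forecast made from the structures alone. The forecaster reasoned that the nitrone would act as the nucleophilic partner. The forecaster argued that the main control should be how well the group on C9 pulled electron density out of the double bond and lowered its empty orbital. The stronger that pull, the lower the barrier should be. The forecaster judged the nitro group to be the strongest acceptor. It thought the group small as well, so it expected the lowest barrier for the nitro member. The formyl group should come second as a good conjugative acceptor a little weaker than nitro. The forecaster reasoned that the trifluoromethyl group would withdraw only inductively, and it expected that this member would be clearly slower than the two conjugated acceptors. The methyl group should act as a weak donor working against attack at C9, so the forecaster expected the highest barrier of the four there.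

Convention for everything below: unless the sentence names something else, read every energy as electronic energy at ωB97M-V/def2-TZVP on geometries from B3LYP-D3(BJ)/def2-SVP in the gas phase and every barrier as measured from the separated molecules.

The barriers come all at once. The blind forecast that the barriers would rise in the order the nitro member, the formyl member, the trifluoromethyl member and the methyl member holds: in rising order of the barrier in electronic energy above the separated molecules at ωB97M-V/def2-TZVP//B3LYP-D3(BJ)/def2-SVP in the gas phase: the nitro member, 6.8 kcal/mol; the formyl member, 9.2 kcal/mol; the trifluoromethyl member, 11.9 kcal/mol; the methyl member, 19.0 kcal/mol. The series covers a range of 12.2 kcal/mol between the lowest and the highest value of the barrier in electronic energy above the separated molecules at ωB97M-V/def2-TZVP//B3LYP-D3(BJ)/def2-SVP in the gas phase in the series. What else changes from member to member alongside that climb? One quantity at a time.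

Start with the reaction energy. In rising order of the reaction energy in electronic energy between the separate, relaxed molecules of the two sides at ωB97M-V/def2-TZVP//B3LYP-D3(BJ)/def2-SVP in the gas phase: the trifluoromethyl member, -36.3 kcal/mol, and the nitro member, -35.3 kcal/mol, about the same; the methyl member, -32.2 kcal/mol; the formyl member, -30.7 kcal/mol. Does the reaction energy go along with the barrier here?

Among the four members, in three of the five pairs that differ in both, the lower barrier in electronic energy above the separated molecules at ωB97M-V/def2-TZVP//B3LYP-D3(BJ)/def2-SVP in the gas phase goes with the lower reaction energy between the separate, relaxed molecules of the two sides, in the other two with the higher: the two do not go one way together; in one further pair the barrier differs though the reaction energy does not.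

On to the transition states themselves. One more convention applies from here: bond orders are Wiberg bond orders in the IAO basis and charges are IAO charges, at B3LYP-D3(BJ)/def2-SVP. Where they stand on the path is quick to note: the transition state is early in all four members.

Distances now. On the side of the tert-butyl carbon, in rising order of the length of C7-C9 at the transition state: the methyl member, 2.17 Å; the trifluoromethyl member, 2.25 Å; the nitro member, 2.30 Å; the formyl member, 2.37 Å. Does the C7-C9 distance go along with the barrier?

Among the four members, in five of the six pairs that differ in both, the lower barrier in electronic energy above the separated molecules at ωB97M-V/def2-TZVP//B3LYP-D3(BJ)/def2-SVP in the gas phase goes with the longer C7-C9 distance at the transition state, in the other one with the shorter.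

On the oxygen side, in rising order of the length of O2-C1 at the transition state: the formyl member, 1.88 Å; the nitro member, 1.92 Å; the trifluoromethyl member, 2.05 Å; the methyl member, 2.15 Å. Does the O2-C1 distance go along with the barrier?

Among the four members, in five of the six pairs that differ in both, the lower barrier in electronic energy above the separated molecules at ωB97M-V/def2-TZVP//B3LYP-D3(BJ)/def2-SVP in the gas phase goes with the shorter O2-C1 distance at the transition state, in the other one with the longer.

Inside one member the two forming bonds can be set against each other. O2-C1 is further along than C7-C9 at the transition state of the formyl member. At the transition state of the trifluoromethyl member, O2-C1 and C7-C9 are about equally far along.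

The remaining quantity is the charge at the transition state, atom by atom, beginning on the alkene. In rising order of the charge on C9 at the transition state: the formyl member, -0.27 e, and the trifluoromethyl member, -0.26 e, about the same; the nitro member, -0.18 e, and the methyl member, -0.16 e, about the same. The methylene end shows -0.15 e on C1 at the transition state of the formyl member and -0.17 e on C1 at the transition state of the nitro member. The same atom shows -0.20 e on C1 at the transition state of the trifluoromethyl member and -0.23 e on C1 at the transition state of the methyl member. Across on the nitrone, the calculation has -0.40 e on O2 at the transition state of the formyl member and -0.40 e on O2 at the transition state of the nitro member. The same oxygen carries -0.42 e on O2 at the transition state of the trifluoromethyl member and -0.44 e on O2 at the transition state of the methyl member.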